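How high is the wall between this open chain and its ring? I start with the drawing: `CC(=O)O[C:3](=[CH2:6])[CH-:9][N+:1](C)=[CH2:2]>>CC(=O)O[C:3]1=[CH:9][N:1](C)[CH2:2][CH2:6]1`. As drawn, from left to right, this step is a 1,5-electrocyclisation of a C-vinyl azomethine ylide.

I read the left side atom by atom. N1 carries the plus charge and C9 the minus charge. N1 is double-bonded to C2, holds a methyl group and is joined to C9. C9 is joined to C3. C3 carries an acetoxy group and a double bond to C6. So C2 and C6 are the two methylene ends of the chain.

Now the right side. The product holds a five-membered ring. Its atoms are N1, C2, C6, C3 and C9. One new bond forms, C2-C6. C3-C6 drops to a single bond. N1-C2 drops to a single bond. C9-C3 rises to a double bond. The acetoxy group stands on C3, next to C6, and the methyl group stands on N1.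

Three questions, then. How far has the new bond come at the saddle point? Where do the other three bonds stand there? Does either end change its charge on the way?

I need the terms for this. The bond orders are of Wiberg's kind, in the IAO basis and the charges are IAO charges, at B3LYP-D3(BJ)/def2-SVP. The saddle point has C2-C6 at 2.42 Å at the transition state, and the ring has C2-C6 at 1.54 Å at the product end of the path. The optimised saddle point carries a bond order of 0.43 for C2-C6 at the transition state. C2-C6 has made 32% of its change in bond order. For the other three bonds, I take a bond order of 1.47 for C9-C3, a bond order of 1.31 for N1-C2 and a bond order of 1.41 for C3-C6.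

On to the two ends. At C2 the calculation has a charge of -0.33 e on C2 at the reactant end of the path and a charge of -0.24 e on C2 at the transition state. At C6 it has a charge of -0.39 e on C6 at the reactant end of the path and a charge of -0.38 e on C6 at the transition state.

I can place the saddle point now. This is an early transition state. The path runs in one stage.

Next, the wall itself. Unless something else is named, an energy here is a free energy (harmonic, 1 M) at ωB97M-V/def2-TZVP on geometries from B3LYP-D3(BJ)/def2-SVP in the gas phase, and a barrier is counted from the reactant at its lowest located minimum. The climb comes out as a 9.0 kcal/mol barrier in free energy (harmonic, 1 M) above the reactant at its lowest located minimum at ωB97M-V/def2-TZVP//B3LYP-D3(BJ)/def2-SVP in the gas phase. Where does the step end? It ends with a reaction energy of -40.7 kcal/mol in free energy (harmonic, 1 M) between the separate, relaxed molecules of the two sides at ωB97M-V/def2-TZVP//B3LYP-D3(BJ)/def2-SVP in the gas phase.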